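The bonds to be made and broken can be read from the reaction as drawn, `CC[S@:8]([CH2:4][CH3:3])=[N:2]C(=O)c1ccco1>>[CH2:3]=[CH2:4].CC[S:8][NH:2]C(=O)c1ccco1`. H3-N2 forms, H3-C3 breaks and C4-S8 breaks, while C3-C4 rises to a double bond and N2-S8 drops to a single bond. The sulfur S8 carries two ethyl groups and is bonded to N2, which bears the acyl group with the furan ring. Only one ethyl group reacts. Its carbon C4 is bonded to S8 and its carbon C3 carries H3. N2 and C4 both stand on S8, so H3 can pass from C3 to N2 as C4 leaves the sulfur. The other ethyl group stays on S8, and N2 keeps its acyl group. The step drawn here, read from left to right, is a syn elimination of a sulfilimine over five centres, the nitrogen taking the beta hydrogen, giving an alkene and a sulfenamide.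

The saddle point and the minima on both sides were optimised at B3LYP-D3(BJ)/def2-SVP, and every other level is a single point on those structures. How high is the barrier at the level of the geometry? What does each of the other levels give for this one saddle point? Energies are given in electronic energy at B3LYP-D3(BJ)/def2-SVP in the gas phase and a barrier is counted from the reactant at its lowest located minimum, unless something else is named. The step faces a 23.9 kcal/mol barrier above the reactant at its lowest located minimum, in electronic energy at B3LYP-D3(BJ)/def2-SVP in the gas phase. The next level keeps the basis set and has another functional. Its single point yields a 28.4 kcal/mol barrier above the reactant at its lowest located minimum, in electronic energy at ωB97X-D/def2-SVP//B3LYP-D3(BJ)/def2-SVP in the gas phase. The third level differs in both functional and basis set. Here the step faces a 35.5 kcal/mol barrier above the reactant at its lowest located minimum, in electronic energy at ωB97M-V/def2-TZVP//B3LYP-D3(BJ)/def2-SVP in the gas phase.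

What separates the two ends of the step? On the right stand the alkene `C=C` and the sulfenamide `CCSNC(=O)c1ccco1`, and the reactant stands on the left. The calculation finds a reaction energy of -1.7 kcal/mol between the separate, relaxed molecules of the two sides, in electronic energy at B3LYP-D3(BJ)/def2-SVP in the gas phase. Next comes a reaction energy of -1.9 kcal/mol between the separate, relaxed molecules of the two sides, in electronic energy at ωB97X-D/def2-SVP//B3LYP-D3(BJ)/def2-SVP in the gas phase. The third figure is a reaction energy of 2.9 kcal/mol between the separate, relaxed molecules of the two sides, in electronic energy at ωB97M-V/def2-TZVP//B3LYP-D3(BJ)/def2-SVP in the gas phase.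

How large is each shift of the barrier against the level of the geometry? The two levels are taken in the same order as above. Going from B3LYP-D3(BJ)/def2-SVP to ωB97X-D/def2-SVP//B3LYP-D3(BJ)/def2-SVP, in electronic energy in the gas phase, raises the barrier, counted from the reactant at its lowest located minimum, by 4.5 kcal/mol. Then, going from B3LYP-D3(BJ)/def2-SVP to ωB97M-V/def2-TZVP//B3LYP-D3(BJ)/def2-SVP, in electronic energy in the gas phase, raises the barrier, counted from the reactant at its lowest located minimum, by 11.6 kcal/mol.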